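In `C#[C:2][C:8](N)=O.C/[CH:9]=[CH:3]\N>>C#[C:2][C@H:9](C)[C@H:3](N)[C:8](N)=O`, the carbonyl carbon C8 of a primary amide group sits directly on the alkyne carbon C2, while on the alkene C3 carries an amino group and C9 a methyl group. Steps of two public data sets, computed anew, with the same pattern of forming, breaking and order-changing bonds between the same elements make up its class. The first molecule is a terminal alkyne: C2 is its internal carbon, joined by a triple bond to a carbon bearing one hydrogen and by a single bond to C8, which holds the carbonyl oxygen and the amide nitrogen. The second molecule is an enamine with an unsubstituted amino group: C3 and C9 are joined by a double bond, each bears one hydrogen, and the amino and methyl groups are drawn on the same side of that double bond. The bond between the alkyne and the amide group is the one that is cut: C8-C2 breaks. C3-C8 forms, which places the amide carbon on the carbon bearing the amino group. C9-C2 forms, which places the alkyne carbon on the carbon bearing the methyl group. C3-C9 drops to a single bond. The carbon-carbon triple bond, the amino group and the methyl group carry no change of their own as drawn. At the saddle point the reacting atoms C2, C8, C3 and C9 form a ring of four atoms. In the product the alkene carbons stand in an open chain between the former neighbours C2 and C8: C9 bears the ethynyl group, the methyl group and one hydrogen, C3 the amino group, the amide group and one hydrogen, and each of the two is drawn as a stereocentre of defined configuration. Both barriers are electronic energies in the gas phase, counted from the separated molecules, on geometries from B3LYP-D3(BJ)/def2-SVP. This step's barrier is 81.5 kcal/mol at B3LYP/def2-SVP and 74.1 kcal/mol at B3LYP-D3(BJ)/def2-SVP: it moves by -7.4 kcal/mol. For that change the class's median is -7.1 kcal/mol over 189 steps computed alike; eight of ten lie between -8.6 kcal/mol and -5.6 kcal/mol; this step lies inside that span. The barrier at B3LYP/def2-SVP with the class's median added came within 1.5 kcal/mol of the barrier at B3LYP-D3(BJ)/def2-SVP in eight of ten or more of these steps: allow for as much on a next step of the class. For this step the sum is 74.4 kcal/mol and the barrier at B3LYP-D3(BJ)/def2-SVP 74.1 kcal/mol: 0.3 kcal/mol apart, within the allowance; without the median added the miss is 7.4 kcal/mol; this step is itself among the 189 steps counted.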